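As drawn, the silicon stands on a methylene end, and a five-membered ring with two oxygens stands on the opposite end of the alkene: `C[SiH:9](C)[CH2:3]/[CH:6]=[CH:4]/C1OCCO1>>C[SiH:9](C)[C@H:4](C1OCCO1)[CH:6]=[CH2:3]`. The step drawn here, read from left to right, is a 1,3-silyl shift of an allylsilane.

In the reactant, `C[SiH:9](C)[CH2:3]/[CH:6]=[CH:4]/C1OCCO1`, Si9 bears two methyl groups, one hydrogen and the methylene carbon C3. C3 carries two hydrogens and is joined to C6 by a single bond. C6 and C4 are the two alkene carbons, each with one hydrogen, and their double bond is drawn trans, with C3 on one side and the ring on the other. The ring is a dioxolane. Its carbon between the two oxygens bears one hydrogen and is the atom bonded to C4, and the remaining two ring atoms are a pair of methylene carbons. The reacting atoms are thus a chain of three carbons, C3, C6 and C4, with silicon attached at C3. The ring atoms carry no labels, and the bonds of the ring stay as drawn, as do the bonds from silicon to its two methyl groups and its hydrogen.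

One bond breaks and one forms: Si9-C3 breaks and Si9-C4 forms. C3-C6 rises to a double bond, and C6-C4 drops to a single bond. Reactant and product are isomers. New in the product, `[CH2:3]=[CH:6][C@@H:4](C1OCCO1)[SiH:9](C)C`, is a terminal vinyl group on C4, with C3 as its methylene end. C4 now bears silicon, the ring carbon, C6 and one hydrogen; these four groups differ, so C4 is a stereocentre, drawn with one configuration.

Counted from the reactant at its lowest located minimum; in this class one molecule passes through the saddle point; all at B3LYP-D3(BJ)/def2-SVP in the gas phase, the geometries and harmonic frequencies too. Zero-point energy is what a molecule's vibrations keep at absolute zero; a barrier takes in its change from starting point to saddle point. In electronic energy 50.3 kcal/mol, with zero-point energy 49.1 kcal/mol: this reaction's correction comes to -1.2 kcal/mol. 145 reactions counted for the class: a median correction of -1.1 kcal/mol, four in five between -1.3 kcal/mol and -0.9 kcal/mol. For a further reaction of the class: its electronic barrier less 1.1 kcal/mol, margin 0.2 kcal/mol: enough in at least four of five counted reactions. 50.3 kcal/mol less 1.1 kcal/mol leaves 49.2 kcal/mol; computed: 49.1 kcal/mol; the gap, 0.1 kcal/mol, lies inside the margin.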